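How high is the barrier of this step, and on what does the quoted number depend?

In `CCC[C:4](CCC)=[C:8]=O` two propyl groups sit on C4 and the oxygen sits on its neighbour C8, while in `[CH:5]#[CH:9]` C5 and C9 bear one hydrogen each. The step as drawn is `CCC[C:4](CCC)=[C:8]=O.[CH:5]#[CH:9]>>CCC[C:4]1(CCC)[C:8](=O)[CH:5]=[CH:9]1`. As drawn, from left to right, this step is a [2+2] cycloaddition of a ketene with an alkyne to a cyclobutenone. C4-C9 and C8-C5 form, C4-C8 drops to a single bond, and C5-C9 drops to a double bond.

From these structures the forecaster reasoned that the two propyl groups would donate electron density into the ketene and make C8 less electrophilic. The alkyne was expected to be a poor partner, with no substituent to help at C9. The forecaster argued that the orthogonal pi systems of the ketene would avoid a forbidden arrangement. The forecaster reasoned that trading two pi bonds for two sigma bonds would release much energy, and that the small ring with its quaternary centre would pay part of it back.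

Now for the numbers. Energies are given in electronic energy at ωB97M-V/def2-TZVP//B3LYP-D3(BJ)/def2-SVP in the gas phase, unless something else is named, and a barrier is counted from the separated molecules. The calculation finds a 33.6 kcal/mol barrier in electronic energy above the separated molecules at ωB97M-V/def2-TZVP//B3LYP-D3(BJ)/def2-SVP in the gas phase. The blind forecast of 32.0 kcal/mol for the barrier in electronic energy above the separated molecules at ωB97M-V/def2-TZVP//B3LYP-D3(BJ)/def2-SVP in the gas phase came out 1.6 kcal/mol too low, which counts as a hit.

The separated molecules are one zero, and the complex that the two partners form at the reactant end of the path is another. The second zero yields a 35.8 kcal/mol barrier in electronic energy above the complex of the two partners at ωB97M-V/def2-TZVP//B3LYP-D3(BJ)/def2-SVP in the gas phase. The distance between the two zeros can also be stated at the level of the geometries. Counted from the complex of the two partners the barrier in electronic energy at B3LYP-D3(BJ)/def2-SVP in the gas phase is 3.1 kcal/mol higher than counted from the separated molecules. Keep basis-set superposition in mind: with a double-zeta basis, partners that sit close use each other's basis functions, so the complex and the saddle point both come out a few kcal/mol too low relative to the separated molecules.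

The next variable is the level of theory, with the geometries left as they are. Side by side, the barrier in electronic energy above the separated molecules in the gas phase, always with the saddle point and the minima on both sides as optimised at B3LYP-D3(BJ)/def2-SVP, comes to 25.9 kcal/mol at B3LYP-D3(BJ)/def2-SVP, 33.7 kcal/mol at M06-2X/6-311+G(d,p), 23.2 kcal/mol at PBE0-D3(BJ)/def2-SVP, 30.9 kcal/mol at ωB97X-D/def2-SVP and 33.6 kcal/mol at ωB97M-V/def2-TZVP. In electronic energy in the gas phase, the change from B3LYP-D3(BJ)/def2-SVP to M06-2X/6-311+G(d,p)//B3LYP-D3(BJ)/def2-SVP raises the barrier, counted from the separated molecules, by 7.8 kcal/mol. In electronic energy in the gas phase, the change from B3LYP-D3(BJ)/def2-SVP to PBE0-D3(BJ)/def2-SVP//B3LYP-D3(BJ)/def2-SVP lowers the barrier, counted from the separated molecules, by 2.7 kcal/mol. In electronic energy in the gas phase, the change from B3LYP-D3(BJ)/def2-SVP to ωB97X-D/def2-SVP//B3LYP-D3(BJ)/def2-SVP raises the barrier, counted from the separated molecules, by 5.0 kcal/mol.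

The medium comes last among the variables. Going from the gas phase to a conductor-like polarizable continuum model of acetonitrile at B3LYP-D3(BJ)/def2-SVP, in electronic energy, lowers the barrier, counted from the separated molecules, by 2.0 kcal/mol, and going from the gas phase to the SMD (solvation model based on density) continuum model of acetonitrile at B3LYP-D3(BJ)/def2-SVP, in electronic energy, lowers the barrier, counted from the separated molecules, by 2.9 kcal/mol. Going from the gas phase to a conductor-like polarizable continuum model of toluene at B3LYP-D3(BJ)/def2-SVP, in electronic energy, moves the barrier, counted from the separated molecules, by 1.0 kcal/mol, which counts as about the same, and going from the gas phase to the SMD (solvation model based on density) continuum model of toluene at B3LYP-D3(BJ)/def2-SVP, in electronic energy, lowers the barrier, counted from the separated molecules, by 2.1 kcal/mol.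

What remains is where the step leads. The step ends with a -40.0 kcal/mol reaction energy in electronic energy between the minima at the two ends of the path at ωB97M-V/def2-TZVP//B3LYP-D3(BJ)/def2-SVP in the gas phase. Beside it stands a -41.6 kcal/mol reaction energy in electronic energy between the minima at the two ends of the path at B3LYP-D3(BJ)/def2-SVP in the gas phase. Next comes a -42.3 kcal/mol reaction energy in electronic energy between the separate, relaxed molecules of the two sides at ωB97M-V/def2-TZVP//B3LYP-D3(BJ)/def2-SVP in the gas phase. The blind forecast of -42.0 kcal/mol for the reaction energy in electronic energy between the separate, relaxed molecules of the two sides at ωB97M-V/def2-TZVP//B3LYP-D3(BJ)/def2-SVP in the gas phase came out 0.3 kcal/mol too high, which counts as a hit.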